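`CO[C:4]([CH:9]=[CH2:3])=[CH2:7].O=C1C=CC(=O)[CH:8]=[C:1]1Br`

One position varies in this series: the group on C4 of the diene. Four groups are tried there, methoxy in `C=CC(=C)OC`, chloro in `C=CC(=C)Cl`, trifluoromethyl in `C=CC(=C)C(F)(F)F` and fluoro in `C=CC(=C)F`, and the partner is `O=C1C=CC(=O)C(Br)=C1` each time. The methoxy case, with its reacting atoms labelled, runs `CO[C:4]([CH:9]=[CH2:3])=[CH2:7].O=C1C=CC(=O)[CH:8]=[C:1]1Br>>CO[C:4]1=[CH:9][CH2:3][C@@H:8]2C(=O)C=CC(=O)[C@:1]2(Br)[CH2:7]1`, and the other three carry the same labels.

All four members share one bond change. Two bonds form, C3-C8 and C7-C1. C3-C9, C4-C7 and C8-C1 each drop to a single bond, and C9-C4 rises to a double bond. In each member the reacting atoms form a ring of six atoms, and the new ring of the product runs through C3, C9, C4, C7, C1 and C8.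

The varied group stands on an atom that forms neither new bond. C4 is joined directly to the methylene carbon C7, whereas C3 lies two bonds away from it, beyond C9. On the partner, C1 bears the bromine and C8 a hydrogen, so each end of the diene meets a different carbon. As drawn, the members fall into three sets by the atom attached to C4: oxygen for methoxy, a halogen for chloro and fluoro, and carbon for trifluoromethyl.

Three questions are open. How high is the barrier for each member? Which other quantity goes along with it? How far has each of the two new bonds come at the transition state?

Start with the height of the climb. As the convention for all that comes, energies are given in electronic energy at ωB97M-V/def2-TZVP//B3LYP-D3(BJ)/def2-SVP in the gas phase, unless something else is named, and a barrier is counted from the separated molecules. Each member's transition state is the exo one; the endo paths are not compared here. In rising order of the barrier in electronic energy above the separated molecules at ωB97M-V/def2-TZVP//B3LYP-D3(BJ)/def2-SVP in the gas phase: the methoxy member, 16.9 kcal/mol, and the trifluoromethyl member, 16.9 kcal/mol, about the same; the chloro member, 18.0 kcal/mol, and the fluoro member, 18.4 kcal/mol, about the same. The series spans a range of 1.5 kcal/mol between the lowest and the highest value of the barrier in electronic energy above the separated molecules at ωB97M-V/def2-TZVP//B3LYP-D3(BJ)/def2-SVP in the gas phase in the series.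

What lies on the product side of the step? For `COC1=CC[C@@H]2C(=O)C=CC(=O)[C@]2(Br)C1` the calculation gives a reaction energy for the methoxy member of -47.0 kcal/mol in electronic energy between the separate, relaxed molecules of the two sides at ωB97M-V/def2-TZVP//B3LYP-D3(BJ)/def2-SVP in the gas phase. The chloro product, `O=C1C=CC(=O)[C@]2(Br)CC(Cl)=CC[C@H]12`, comes with a reaction energy for the chloro member of -46.9 kcal/mol in electronic energy between the separate, relaxed molecules of the two sides at ωB97M-V/def2-TZVP//B3LYP-D3(BJ)/def2-SVP in the gas phase. Its trifluoromethyl counterpart, `O=C1C=CC(=O)[C@@]2(Br)CC(C(F)(F)F)=CC[C@@H]12`, has a reaction energy for the trifluoromethyl member of -48.7 kcal/mol in electronic energy between the separate, relaxed molecules of the two sides at ωB97M-V/def2-TZVP//B3LYP-D3(BJ)/def2-SVP in the gas phase. The fluoro product, `O=C1C=CC(=O)[C@@]2(Br)CC(F)=CC[C@@H]12`, stands at a reaction energy for the fluoro member of -45.9 kcal/mol in electronic energy between the separate, relaxed molecules of the two sides at ωB97M-V/def2-TZVP//B3LYP-D3(BJ)/def2-SVP in the gas phase.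

Does the reaction energy go along with the barrier here?

Among the four members, in every pair that differs in both, the lower barrier in electronic energy above the separated molecules at ωB97M-V/def2-TZVP//B3LYP-D3(BJ)/def2-SVP in the gas phase goes with the lower reaction energy between the separate, relaxed molecules of the two sides; in one further pair the barrier differs though the reaction energy does not.

Attention now turns to the saddle point itself. For the quantities met there, by bond order is meant the Wiberg bond order in the IAO basis, by charge the IAO charge, at B3LYP-D3(BJ)/def2-SVP. Where on the path does the saddle point lie? In the optimised structures, the transition state is early in all four members. How do the two new bonds compare within each member? C3-C8 at the transition state of the methoxy member, 2.22 Å, and C7-C1, 2.21 Å, are about the same, and at the transition state of the methoxy member, C7-C1 and C3-C8 are about equally far along. Among the remaining members, C3-C8 at the transition state of the chloro member, 2.19 Å, is shorter than C7-C1, 2.31 Å. In the same way, C7-C1 at the transition state of the trifluoromethyl member, 2.34 Å, is longer than C3-C8, 2.17 Å, and C7-C1 at the transition state of the fluoro member, 2.30 Å, is longer than C3-C8, 2.18 Å.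

And the C7-C1 distance at the transition state, does it go along with the barrier?

Among the four members, in two of the three pairs that differ in both, the lower barrier in electronic energy above the separated molecules at ωB97M-V/def2-TZVP//B3LYP-D3(BJ)/def2-SVP in the gas phase goes with the shorter C7-C1 distance at the transition state, in the other one with the longer: the two do not go one way together; in one further pair the barrier differs though that distance does not.

One further quantity remains, the charge at the methylene end beside the varied group. In rising order of the charge on C7 at the transition state: the methoxy member, -0.31 e, and the fluoro member, -0.29 e, about the same; the chloro member, -0.26 e, and the trifluoromethyl member, -0.24 e, about the same.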